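`FC(F)(F)[C:5]#[N+:4][O-:6].O=C1CC[CH:1]=[C:9]1Br`

A trifluoromethyl group sits on C5 and a bromine atom on C9 in the reaction as drawn, `FC(F)(F)[C:5]#[N+:4][O-:6].O=C1CC[CH:1]=[C:9]1Br>>O=C1CC[C@H:1]2[O:6][N:4]=[C:5](C(F)(F)F)[C@@:9]12Br`. As drawn, from left to right, this step is a 1,3-dipolar cycloaddition of a nitrile oxide to an alkene. One reactant, `[O-:6][N+:4]#[C:5]C(F)(F)F`, is trifluoroacetonitrile oxide. In it, C5 is triply bonded to N4 and carries the trifluoromethyl group as its one other substituent. N4 bears the formal positive charge, and O6, singly bonded to N4, bears the formal negative charge. The other reactant, `O=C1CC[CH:1]=[C:9]1Br`, has a five-membered carbon ring that holds a ketone carbonyl group, two methylene groups and one carbon-carbon double bond. That double bond joins C1 and C9. The two alkene carbons carry different groups: C9 bears the bromine atom and is bonded directly to the carbonyl carbon, whereas C1 bears a hydrogen atom and is bonded to a ring methylene group. The ketone and the two methylene groups take no part in the bond changes as drawn. Two bonds form: C5-C9 joins the nitrile oxide carbon to the bromine-bearing alkene carbon, and O6-C1 joins the nitrile oxide oxygen to the hydrogen-bearing alkene carbon. C5-N4 drops to a double bond, and C9-C1 drops to a single bond. The product, `O=C1CC[C@H:1]2[O:6][N:4]=[C:5](C(F)(F)F)[C@@:9]12Br`, has a new five-membered ring of C1, O6, N4, C5 and C9, fused to the carbon ring at C1 and C9, and it carries no formal charges. C9 now bears bromine, the carbonyl carbon, C1 and C5, while C1 bears hydrogen and O6. Electronic energies in the gas phase, barriers from the separated molecules; both levels on geometries from B3LYP-D3(BJ)/def2-SVP. This step's barrier reads 17.0 kcal/mol at M06-2X/def2-TZVP and 13.5 kcal/mol at ωB97M-V/def2-TZVP, a move by -3.5 kcal/mol. Over 1,455 steps of the class, computed alike, that change has a median of -3.1 kcal/mol; its middle eight tenths run from -3.7 kcal/mol to -2.2 kcal/mol: this step lies inside that span. What to allow for on a next step of this class computed alike: 0.9 kcal/mol around the barrier at M06-2X/def2-TZVP with the class's median added, as in eight of ten or more of these steps. For this step too the sum came within the allowance: 13.9 kcal/mol, 0.4 kcal/mol from its barrier at ωB97M-V/def2-TZVP; taken as it is, the barrier at M06-2X/def2-TZVP misses that at ωB97M-V/def2-TZVP by 3.5 kcal/mol; this step is one of the 1,455 steps counted.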